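Partner A is `[CH2:7]=[CH:6][C:4](=[CH2:2])C#N`, which bears C2, C4, C6 and C7, and partner B is `[CH2:1]=[C:5](C)[N+](=O)[O-]`, which bears C1 and C5. On partner A a cyano group sits on the inner carbon C4, next to the methylene end C2, while the other end, C7, is joined only to C6. On partner B the carbon C5 bears both a methyl group and a nitro group, and C1 is an unsubstituted methylene end. To reach `C[C@@:5]1([N+](=O)[O-])[CH2:1][CH2:7][CH:6]=[C:4](C#N)[CH2:2]1`, a ring of six atoms has to close. Two bonds form, C7-C1 and C2-C5. C7-C6, C4-C2 and C1-C5 each drop to a single bond, and C6-C4 rises to a double bond.

From the structures one would expect a poor electronic pairing, since the forecaster judged that both partners carry groups that pull electrons away. The forecaster reasoned that this should put the barrier above that of a better suited pair. The forecaster argued that the nitro group should make C1 the end of partner B that seeks electrons. C7 was expected to be the end of partner A with the greater supply of electrons, since it lies remote from the cyano group. The forecaster concluded that C7-C1 should be the shorter and further developed contact at the transition state, and that C2-C5 should stay long because C5 has yet to become a quaternary centre.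

What does the exo saddle point look like, with its ring of six reacting atoms? In the optimised structure C7-C1 at the transition state, 2.17 Å, is shorter than C2-C5, 2.41 Å. For the contact at the unsubstituted ends, the blind forecast of 2.10 Å for C7-C1 at the transition state is 0.07 Å shorter than the calculated value and counts as a hit. The forecast of 2.55 Å for C2-C5 is 0.14 Å longer than the calculated value and counts as a hit. How far each bond has come needs a measure: the charges are IAO charges and the bond orders are of Wiberg's kind, in the IAO basis, at B3LYP-D3(BJ)/def2-SVP. By that measure C7-C1 has covered 38% of the way to its product bond order at the transition state, and C2-C5 has covered 26% of the way to its product bond order. On the ranking of the two bonds, the blind forecast that C7-C1 would be further along than C2-C5 at the transition state has the numbers leaning in its favour: they put C7-C1 ahead, though not by enough on every measure for a firm call. Along the whole course the path runs in one stage, and the saddle point is early. Which partner gives electrons? Among the frontier orbitals the gap from the HOMO of partner A to the LUMO of partner B at B3LYP-D3(BJ)/def2-SVP, 4.8 eV, is smaller than the gap from the HOMO of partner B to the LUMO of partner A at B3LYP-D3(BJ)/def2-SVP, 6.0 eV, and partner A has given up 0.07 e of charge at the transition state.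

The height of the climb comes next, and a convention is needed for it: barriers are counted from the separated molecules; unless something else is named they are given in electronic energy with zero-point energy, in the gas phase, at ωB97M-V/def2-TZVP//B3LYP-D3(BJ)/def2-SVP. The calculation gives a 19.4 kcal/mol barrier in electronic energy with zero-point energy above the separated molecules at ωB97M-V/def2-TZVP//B3LYP-D3(BJ)/def2-SVP in the gas phase. Concerning that height, the blind forecast of 24.0 kcal/mol for the barrier in electronic energy with zero-point energy above the separated molecules at ωB97M-V/def2-TZVP//B3LYP-D3(BJ)/def2-SVP in the gas phase lies 4.6 kcal/mol over the calculated value. The step ends with a -45.5 kcal/mol reaction energy in electronic energy with zero-point energy between the separate, relaxed molecules of the two sides at ωB97M-V/def2-TZVP//B3LYP-D3(BJ)/def2-SVP in the gas phase.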